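The forecaster had the drawn structures, the bonds that change, the level, the medium and the question in front of it. It could see no energy, no length and no charge from the calculation.

Which molecules meet? Partner A is `C=[CH2:5]`, which bears C5 and H5, and partner B is `[H]/N=[C:8](\N)[N:4](N)N`, which bears N4 and C8.

What do the drawings show? C5 is a carbon of the double bond of partner A, and it carries H5. In partner B, C8 carries N4, an amino group and an imine nitrogen, and N4 carries two amino groups.

Which bonds change? C5-H5 breaks and N4-C8 breaks, while C8-H5 forms and N4-C5 forms. H5 moves from C5 to C8, and N4 moves from C8 to C5. The reacting atoms C5, H5, C8 and N4 form a ring of four atoms at the transition state.

What would someone expect from this alone? The forecaster reasoned that a hydrogen bridging two heavy atoms in a four-membered array would make the exchange difficult. It reasoned that both old bonds would already be stretched at the transition state. The forecaster expected C5-H5 to be strong and its cleavage to be the main cost. The forecaster thought that N4-C8 would be somewhat easier to break, in the mistaken belief that the two amino groups on N4 would delocalize its lone pair; they are donors themselves, and it is the C=N bond at C8 that can delocalize that lone pair. It reasoned that the amino group and the imine nitrogen on C8 would let C8 accept the migrating hydrogen. The forecaster judged that the bonds gained and lost would roughly balance, and it expected a central transition state. It expected C8-H5 to be fairly short there but beyond a normal bond, and it expected N4-C8 to be stretched. It concluded that these costs would set the barrier.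

Energies enter here, and the level is ωB97M-V/def2-TZVP//B3LYP-D3(BJ)/def2-SVP in the gas phase and the energies are given in electronic energy, unless something else is named; a barrier is counted from the separated molecules.

What does reaching the transition state cost each molecule? The 60.6 kcal/mol of electronic energy to distort partner A, the 34.3 kcal/mol of electronic energy to distort partner B and the electronic interaction energy of -14.1 kcal/mol between them add up to the barrier of 80.8 kcal/mol in electronic energy above the separated molecules at B3LYP-D3(BJ)/def2-SVP in the gas phase.

How high is the climb in the end? The calculation arrives at a barrier in electronic energy above the separated molecules at ωB97M-V/def2-TZVP//B3LYP-D3(BJ)/def2-SVP in the gas phase that comes to 87.6 kcal/mol. The blind forecast of 68.0 kcal/mol for the barrier in electronic energy above the separated molecules at ωB97M-V/def2-TZVP//B3LYP-D3(BJ)/def2-SVP in the gas phase was 19.6 kcal/mol too low.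

What about the new bond to hydrogen? The path ends with C8-H5 measuring 1.10 Å at the product end of the path, and the optimised saddle point has C8-H5 measuring 1.59 Å at the transition state. The forecast of 1.38 Å for C8-H5 was 0.21 Å too short.

And the carbon-nitrogen bond that breaks? The path starts from N4-C8 measuring 1.40 Å at the reactant end of the path and passes through N4-C8 measuring 1.63 Å at the transition state. The forecast of 1.95 Å for N4-C8 was 0.32 Å too long.

How far has each bond come at the saddle point? For this question, charges are IAO charges and bond orders are Wiberg bond orders in the IAO basis, at B3LYP-D3(BJ)/def2-SVP. N4-C5 stands at 77% of its change in bond order at the transition state, while C5-H5 stands at 51% of its change in bond order. C8-H5 stands at 33% of its change in bond order, and N4-C8 stands at 37% of its change in bond order. The four forming and breaking bonds have made 49% of their change in bond order on average. The blind forecast that the transition state would be central holds: the transition state is central.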